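In `O=[C:9]1[CH2:8]/[C:7](=C/c2ncco2)[O:4]1>>O=[C:9]=[O:4].C(c1ncco1)=[C:7]=[CH2:8]` the bonds that have to change are C8-C9 and O4-C7, which break, and C8-C7 and C9-O4, which each rise to a double bond. Nothing has to be joined that is apart at the start: C8 and C7 are neighbours in the ring, and so are C9 and O4. The starting material, `O=[C:9]1[CH2:8]/[C:7](=C/c2ncco2)[O:4]1`, is a four-membered lactone, and its ring runs from C9 to C8 to C7 to O4 and back to C9. C9 is the carbonyl carbon, with its carbonyl oxygen outside the ring. C8 is a methylene group. C7 carries O4 and an exocyclic double bond to a carbon with one hydrogen, and that carbon holds an oxazole ring through the ring carbon between nitrogen and oxygen. The ring has four bonds and each of them changes, so the ring is gone in the products. Cut it along C8-C9 and O4-C7 and two fragments come away. One holds C9, its carbonyl oxygen and O4, and that is carbon dioxide, `O=C=O`. The other holds C8, C7 and the exocyclic carbon with the oxazole ring, and that is the allene `[CH2:8]=[C:7]=Cc1ncco1`, with C7 in the middle of two double bonds and C8 as the methylene end. The exocyclic double bond and the oxazole ring stand in the product as they stand in the starting material. One molecule goes in and two come out, and no other reagent is drawn. The question for a chemist planning this loss of carbon dioxide is how high the saddle point stands between the ring and the two fragments.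

Each number in a solvent rests on single points at the gas-phase geometries, in electronic energy at B3LYP-D3(BJ)/def2-SVP, and is set against the gas phase; the barrier is counted from the minimum at the reactant end of the path; up to 0.5 kcal/mol counts as about the same. The calculation gives this step a barrier of 51.7 kcal/mol in the gas phase. In the conductor-like model acetonitrile lowers the barrier by 0.9 kcal/mol and toluene lowers it by 0.5 kcal/mol: the second counts as about the same as in the gas phase. In SMD acetonitrile lowers the barrier by 0.2 kcal/mol and toluene raises it by 0.1 kcal/mol: both count as about the same as in the gas phase. For acetonitrile SMD leaves the barrier 0.7 kcal/mol above the conductor-like model's, the larger of the two gaps between the models. By charge is meant the IAO charge. The labelled atoms are the four ring atoms O4, C7, C8 and C9 as drawn, where C8-C9 and O4-C7 break and C8-C7 and C9-O4 each rise to a double bond. Signs aside, the labelled atoms bear 0.32 e more charge at the transition state than at the reactant end of the path. Of every 100 steps computed alike whose labelled atoms bear over 0.10 e more charge, signs aside, at the transition state, acetonitrile in the conductor-like model lowers the barrier in 62, leaves it about the same in 21 and raises it in 17: this step is one of the 62 with the lower barrier; in SMD acetonitrile leaves this step's barrier about the same.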